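Student: What can I read off this azide and this alkyne as drawn, and how far apart do the step's two energy figures stand?

Tutor: Start with the groups at the reacting atoms, as the drawing has them: `CC[N:2]=[N+:9]=[N-:4].COC(=O)C[C:1]#[C:3]C>>CC[n:2]1[n:9][n:4][c:1](CC(=O)OC)[c:3]1C`. The step drawn here, read from left to right, is a 1,3-dipolar cycloaddition of an azide to an alkyne. On the left stand two molecules. The azide is a chain of three nitrogens with an ethyl group on N2; the middle atom N9 carries a formal positive charge and the end atom N4 a formal negative charge. The alkyne has its triple bond between C1 and C3. A methyl group sits on C3. C1 holds a methylene group, and that methylene carries a methyl ester group, one carbon away from the reacting atom. On the right stands one molecule, a triazole, whose ring of five atoms runs N2, N9, N4, C1, C3. Two bonds are new. N2-C3 forms and joins the ethyl-bearing nitrogen to the methyl-bearing carbon. N4-C1 forms and joins the end nitrogen to the carbon with the methylene group. No bond breaks as drawn. What is gone is the triple bond between C3 and C1, which is a ring bond on the right, and the pair of formal charges on N9 and N4, which the product does not carry.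

The two reaction energies told here are taken between the separate, relaxed molecules of the two sides, as the product side's energy less the reactant side's; energies, geometries and harmonic frequencies alike come from B3LYP-D3(BJ)/def2-SVP, gas phase; in this class two molecules become one; each species counts as an ideal gas at 1 atm, 298.15 K. This step has an electronic reaction energy of -76.7 kcal/mol; in free energy it stands at -56.9 kcal/mol: a correction of +19.8 kcal/mol. The entropy term alone comes to +16.3 kcal/mol: the product is one molecule where two moved and turned freely, and that motion is now vibration; the remaining +3.5 kcal/mol of the correction comes from zero-point energy and thermal enthalpy. Across all classes, over 22,021 computed steps in which two molecules become one (none larger than 28 non-hydrogen atoms), the median correction is +18.1 kcal/mol, four in five from +16.1 kcal/mol to +19.7 kcal/mol; so a step of no known class is estimated by its electronic reaction energy plus 18.1 kcal/mol, with 2.0 kcal/mol as the margin. The margin is too narrow for some kinds of joining, though, whose correction is only about 15 kcal/mol. In this one class 427 steps are counted: median correction +18.3 kcal/mol, four fifths of them between +16.9 kcal/mol and +19.8 kcal/mol; the step told here stands at the upper end of that range. For a further step of the class: add 18.3 kcal/mol to its electronic reaction energy to obtain the one in free energy; margin 1.5 kcal/mol, as far as that range reaches from the median; the two margins come from how far the corrections scatter; the error of the level itself is in neither. For this step the count of molecules alone leads to -58.6 kcal/mol, the calculation to -56.9 kcal/mol: a gap of 1.7 kcal/mol, inside the count's margin of 2.0 kcal/mol. By the class's rule the estimate is -76.7 kcal/mol plus 18.3 kcal/mol, or -58.4 kcal/mol: a gap of 1.5 kcal/mol to the computed -56.9 kcal/mol, inside that rule's margin of 1.5 kcal/mol; on this step the class's rule is the closer of the two.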